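In `CC(=O)c1ccc([C:6](=[O:9])[SiH3:3])cc1>>CC(=O)c1ccc([C:6][O:9][SiH3:3])cc1`, the bond Si3-O9 forms. The bond Si3-C6 breaks. The step drawn here, read from left to right, is a 1,2-shift of silicon from carbon to oxygen in an acylsilane. The reactant is a benzene ring with two substituents para to each other. One is an acetyl group, a ketone carbonyl carrying a methyl group; it bears no label and is drawn alike on both sides of the arrow. The other substituent holds all three reacting atoms. C6 is attached directly to the ring and has two further partners: O9, through a double bond, and Si3, through a single bond. Si3 carries three hydrogens, and C6 is its sole carbon neighbour. O9 is terminal in the reactant, bonded to C6 alone. Oxygen and silicon are therefore both attached to one carbon and are not attached to each other, which places O9 and Si3 in a geminal relationship across C6. C6-O9 drops to a single bond. In the product, O9 bridges C6 and Si3, silicon still bears its three hydrogens, and C6 is a divalent carbene centre with two substituents, the ring carbon and O9, and no hydrogen. Reactant and product are isomers, and neither is drawn with a formal charge on any atom. No bond of the six-membered ring or of the acetyl group changes. Counted from the reactant at its lowest located minimum: electronic energies, gas phase, geometries from B3LYP-D3(BJ)/def2-SVP throughout. The barrier of this step: 35.7 kcal/mol at B3LYP-D3(BJ)/def2-SVP; 29.0 kcal/mol at ωB97M-V/def2-TZVP; the move, -6.7 kcal/mol. Eight of ten of the 41 steps of its class computed alike show a move between -7.7 kcal/mol and -6.7 kcal/mol, with a median of -6.8 kcal/mol: this step lies at the upper edge of that span. What to allow for on a next step of this class computed alike: 0.9 kcal/mol around the barrier at B3LYP-D3(BJ)/def2-SVP with the class's median added, as in eight of ten or more of these steps. For this step too the sum came within the allowance: 28.9 kcal/mol, 0.1 kcal/mol from its barrier at ωB97M-V/def2-TZVP; with nothing added the two barriers lie 6.7 kcal/mol apart; this step is itself among the 41 steps counted.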